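Let us begin with what sits on the reacting atoms in `CC/[CH:4]=[N+:8](/C)[CH2-:5]` and `C[CH:1]=[CH2:9]`. In the azomethine ylide, C4 carries an ethyl group, C5 is a methylene end, and N8 between them carries a methyl group. The drawing puts a plus charge on N8 and a minus charge on C5. In propene, C1 carries the methyl group and C9 is the methylene end. Each molecule therefore brings one substituted carbon and one unsubstituted carbon.

Two new carbon-carbon bonds must form, both in the same step. The drawn C4-N8 double bond drops to a single bond, and C1-C9 drops to a single bond too. The product is a ring of five atoms holding N8, C4, C1, C9 and C5.

We can pair the ends in two ways. One pairing forms C4-C1 and C5-C9; here the substituted carbons are bonded. The other forms C4-C9 and C5-C1; here the substituted carbons stay apart. Each pairing then goes by two names, endo and exo, with the methyl group of propene as the reference group. That gives us four paths: the exo substituted carbons bonded path to `CC[C@@H]1[C@H](C)CCN1C`, the endo substituted carbons apart path to `CC[C@H]1C[C@H](C)CN1C`, the endo substituted carbons bonded path to `CC[C@@H]1[C@@H](C)CCN1C`, and the exo substituted carbons apart path to `CC[C@@H]1C[C@H](C)CN1C`.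

What would one expect from the structures alone? The forecaster reasoned that the orbitals would give only a weak nudge toward pairing C5 with C9. The forecaster expected that the two alkyl groups would get in each other's way in a C4-C1 bond, and that this contact would outweigh the nudge. The forecaster judged that both paths with the substituted carbons apart should have lower barriers than both paths with them bonded. The forecaster reasoned that endo would only add contact between the propene methyl and the groups on the ylide, because propene would offer no conjugating group. Exo should therefore be lower within each pair. The endo path with the substituted carbons bonded would then have the highest barrier of the four.

A convention for the board: unless the sentence names something else, read every energy as electronic energy at ωB97M-V/def2-TZVP on geometries from B3LYP-D3(BJ)/def2-SVP in the gas phase and every barrier as measured from the separated molecules. On the sequence of the four barriers, the blind forecast that the barriers would rise in the order the exo substituted carbons apart path, the endo substituted carbons apart path, the exo substituted carbons bonded path and the endo substituted carbons bonded path stays open: the calculation does not settle it: in rising order of the barrier in electronic energy above the separated molecules at ωB97M-V/def2-TZVP//B3LYP-D3(BJ)/def2-SVP in the gas phase: the exo substituted carbons apart path, 2.4 kcal/mol, and the endo substituted carbons bonded path, 2.9 kcal/mol, and the exo substituted carbons bonded path, 3.2 kcal/mol, and the endo substituted carbons apart path, 3.3 kcal/mol, about the same.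

Now two of these paths side by side: the barrier in electronic energy above the separated molecules at ωB97M-V/def2-TZVP//B3LYP-D3(BJ)/def2-SVP in the gas phase of the exo substituted carbons apart path and that of the endo substituted carbons bonded path lie 0.5 kcal/mol apart, which counts as about the same. The exo substituted carbons apart path and the endo substituted carbons bonded path lie too close to name a winner. Across the series we have a range of 0.9 kcal/mol between the lowest and the highest value of the barrier in electronic energy above the separated molecules at ωB97M-V/def2-TZVP//B3LYP-D3(BJ)/def2-SVP in the gas phase in the series.

Let us walk each path to its transition state. On every path the reacting atoms form a ring of five atoms at the transition state. A note for the bond counting: bond orders are Wiberg bond orders in the IAO basis, at B3LYP-D3(BJ)/def2-SVP.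

We begin with the exo substituted carbons bonded path. C4-C1 has made 24% of its change in bond order at the transition state of the exo substituted carbons bonded path, and C5-C9 has made 25% of its change in bond order. C5-C9 and C4-C1 are about equally far along at the transition state of the exo substituted carbons bonded path, and the path has a synchronicity of 0.97 at the transition state of the exo substituted carbons bonded path.

On the endo substituted carbons apart path, the pair is C4-C9 and C5-C1. C4-C9 has made 24% of its change in bond order at the transition state of the endo substituted carbons apart path, and C5-C1 has made 24% of its change in bond order. At the transition state of the endo substituted carbons apart path, C4-C9 and C5-C1 are about equally far along, and the path has a synchronicity of 1.00 at the transition state of the endo substituted carbons apart path.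

The endo substituted carbons bonded path returns to C4-C1 and C5-C9. The two forming bonds have made 24% of their change in bond order on average at the transition state of the endo substituted carbons bonded path. C5-C9 and C4-C1 are about equally far along at the transition state of the endo substituted carbons bonded path, and we note a synchronicity of 1.00 at the transition state of the endo substituted carbons bonded path.

We turn to the exo substituted carbons apart path, with C4-C9 and C5-C1 as its pair. The two forming bonds have made 23% of their change in bond order on average at the transition state of the exo substituted carbons apart path. C4-C9 and C5-C1 are about equally far along at the transition state of the exo substituted carbons apart path, and we note a synchronicity of 0.99 at the transition state of the exo substituted carbons apart path.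

Looking back over the four saddle points, the transition state is early in all four paths.

Now the products on the board. In rising order of the reaction energy in electronic energy between the separate, relaxed molecules of the two sides at ωB97M-V/def2-TZVP//B3LYP-D3(BJ)/def2-SVP in the gas phase: the exo substituted carbons apart path, -71.4 kcal/mol, and the endo substituted carbons bonded path, -71.3 kcal/mol, and the endo substituted carbons apart path, -71.2 kcal/mol, and the exo substituted carbons bonded path, -70.4 kcal/mol, about the same.

One more row belongs beside the barriers we already have. We write down a barrier of -0.4 kcal/mol in electronic energy above the separated molecules at B3LYP-D3(BJ)/def2-SVP in the gas phase on the exo substituted carbons bonded path. Beside it goes a barrier of -0.2 kcal/mol in electronic energy above the separated molecules at B3LYP-D3(BJ)/def2-SVP in the gas phase on the endo substituted carbons apart path. Then comes a barrier of -0.7 kcal/mol in electronic energy above the separated molecules at B3LYP-D3(BJ)/def2-SVP in the gas phase on the endo substituted carbons bonded path. The row closes with a barrier of -1.0 kcal/mol in electronic energy above the separated molecules at B3LYP-D3(BJ)/def2-SVP in the gas phase on the exo substituted carbons apart path.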